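Which bonds change in `CC[N+:8](=[CH2:5])[C-:7](C#N)[C:4](CC)=[O:1]>>CC[N:8]1[CH2:5][O:1][C:4](CC)=[C:7]1C#N`, and how high is the barrier of this step? In the reactant, C7 carries the formal negative charge and bears a cyano group; its two other neighbours are N8 and the carbonyl carbon C4. C4 bears an ethyl group and is double-bonded to O1. N8 carries the formal positive charge, bears an ethyl group and is double-bonded to C5, a methylene end. As drawn, from left to right, this step is a ring closure of an acyl azomethine ylide to a 4-oxazoline. One bond forms: C5-O1 closes between the methylene end and the carbonyl oxygen. C4-O1 drops to a single bond. N8-C5 drops to a single bond. C7-C4 rises to a double bond. What is new in `CC[C:4]1=[C:7](C#N)[N:8](CC)[CH2:5][O:1]1` is a five-membered ring, closed through oxygen, in which C5 is a methylene carbon between N8 and O1, and neither N8 nor C7 carries a formal charge. Barriers from the reactant at its lowest located minimum, in electronic energy, in the gas phase, on geometries optimised at B3LYP-D3(BJ)/def2-SVP. This step's barrier is 9.4 kcal/mol at B3LYP-D3(BJ)/def2-SVP and 7.5 kcal/mol at ωB97M-V/def2-TZVP: it moves by -1.9 kcal/mol. In its class, 55 steps computed alike, the same change comes to -2.0 kcal/mol in the median and to between -2.6 kcal/mol and -0.7 kcal/mol in eight of ten: this step lies inside that span. For a next step of this class computed alike: add the class's median to the barrier at B3LYP-D3(BJ)/def2-SVP and allow for 1.3 kcal/mol: in eight of ten or more of these steps the sum lay that near the barrier at ωB97M-V/def2-TZVP. Left as they are, this step's two barriers are 1.9 kcal/mol apart; with the median added the sum reads 7.4 kcal/mol and misses by 0.1 kcal/mol: within the allowance. This step does not belong to the 55 steps counted.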